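The step as drawn is `COC(=O)c1ccc([CH2:4][C:7](=[O:3])[N-:2][O:5][C:6](C)=O)cc1>>COC(=O)c1ccc([CH2:4][N:2]=[C:7]=[O:3])cc1.C[C:6](=O)[O-:5]`. On the left, N2 bears the formal negative charge and sits between the carbonyl carbon C7 and the oxygen O5. O5 carries an acetyl group through C6. C7 holds the carbonyl oxygen O3 and the methylene carbon C4, and C4 stands on a benzene ring with a methyl ester group in the para position.

The step drawn here, read from left to right, is a Lossen rearrangement of an O-acyl hydroxamate anion to an isocyanate and a carboxylate ion.

Two bonds break, C4-C7 and N2-O5, and one forms, C4-N2. The methylene carbon C4 thus moves from C7 to N2, while O5 departs with C6 as `CC(=O)[O-]`, leaving `COC(=O)c1ccc([CH2:4][N:2]=[C:7]=[O:3])cc1`. C7-N2 rises to a double bond in the product. Is there an intermediate on the way, or does a single saddle point separate the two ends?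

The path runs in one stage.

What distances does that saddle point have? The optimised structure has 2.09 Å for C4-N2 and 1.79 Å for C4-C7 and 2.16 Å for N2-O5 at the transition state. The two breaking bonds start from C4-C7 at 1.54 Å at the reactant end of the path and N2-O5 at 1.46 Å, and the new bond ends with C4-N2 at 1.44 Å at the product end of the path.

Here charges are IAO charges and bond orders are Wiberg bond orders in the IAO basis, at B3LYP-D3(BJ)/ma-def2-SVP (with p functions on hydrogen). How far has each bond come at the saddle point? N2-O5 has covered 72% of the way to its product bond order at the transition state, while C4-N2 has covered 28% of the way to its product bond order. C4-C7 has covered 45% of the way to its product bond order. As for the sequence, along the path N2-O5 changes before C4-N2. The optimised structure also has a C7-N2 bond order of 1.76 at the transition state. Where between reactant and product does this point lie? The three forming and breaking bonds have made 49% of their change in bond order on average, and this is a central transition state.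

Which atom takes up charge as the oxygen departs? O5 carries a charge of -0.28 e on O5 at the reactant end of the path, and then a charge of -0.58 e on O5 at the transition state. N2 carries a charge of -0.40 e on N2 at the reactant end of the path, and then a charge of -0.31 e on N2 at the transition state.

How high is the saddle point, and where does the step end? For these energies, the level is M06-2X/def2-TZVP//B3LYP-D3(BJ)/ma-def2-SVP (with p functions on hydrogen) in a conductor-like polarizable continuum model of water and the energies are given in free energy (low modes after Grimme, 1 atm), unless something else is named; a barrier is counted from the minimum at the reactant end of the path; the geometries were optimised in that medium too. The calculation gives a barrier of 28.0 kcal/mol at M06-2X/def2-TZVP//B3LYP-D3(BJ)/ma-def2-SVP (with p functions on hydrogen) in a conductor-like polarizable continuum model of water, in free energy (low modes after Grimme, 1 atm), above the minimum at the reactant end of the path. The step closes with a reaction energy of -31.5 kcal/mol at M06-2X/def2-TZVP//B3LYP-D3(BJ)/ma-def2-SVP (with p functions on hydrogen) in a conductor-like polarizable continuum model of water, in free energy (low modes after Grimme, 1 atm), between the minima at the two ends of the path.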